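Student: How close can someone come to the barrier and the shape of this transition state with nothing but the drawn structures?

Let us begin with what the forecaster could see and what not. It had the two molecules, the product, the bonds that change, and the level and the medium. It had no energy, no length and no bond order. To name the molecules: partner A is `C[CH:2]1C[NH:9]1`, which bears C2, H9 and N9, and partner B is `C[C:5](=[O:8])O`, which bears C5 and O8. The product is `C[CH2:2]C[N:9]1[O:8][C:5]1(C)O`. As drawn, N9 gives up H9 and the ring carbon C2. H9 ends up on C2. N9 then binds to C5 and to O8, and a new ring of C5, O8 and N9 closes.

The forecaster reasoned that a great deal is asked of a single transition state. It thought that neither reactant is prepared for such a change. In the forecaster's view the opening of the old ring would pay back little, since a new small ring with a weak nitrogen-oxygen bond has to be built. The forecaster judged that the two methyl groups would give scant help. It reasoned that the shift of hydrogen from nitrogen to carbon would cost energy and could find no base to assist it. The forecaster therefore expected a barrier beyond thermal reach. The forecaster assumed that the product would lie above the reactants, and it thought that the new bonds would form only when the old ones are far gone. It concluded that the transition state should look like the product. Both forming bonds to N9 were expected to be short there, and the one to O8 was guessed to be the shorter of the two, since the forecaster pictured nitrogen as already close to that oxygen during its attack on the carbonyl carbon.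

Now to the calculation, and the geometry of the saddle point comes before any energy. Where nitrogen meets the carbonyl carbon, the optimised structure has C5-N9 at 1.56 Å at the transition state. On this distance, the forecast of 1.95 Å for C5-N9 came out 0.39 Å too long. The other new bond of nitrogen appears as N9-O8 at 2.08 Å. The forecast of 1.85 Å for N9-O8 came out 0.23 Å too short. The moving hydrogen is found between its two partners, with N9-H9 at 1.26 Å and C2-H9 at 1.35 Å, and the opening ring shows C2-N9 at 1.94 Å. The motion across the saddle point has a single imaginary frequency of 1090i cm-1.

How far has each bond come? A word on the measures: the charges are IAO charges and the bond orders are of Wiberg's kind, in the IAO basis, at B3LYP-D3(BJ)/def2-SVP. For the bond to the carbonyl carbon, C5-N9 has made 82% of its change in bond order at the transition state, while N9-O8 has made 34% of its change in bond order. In the old ring, C2-N9 has made 64% of its change in bond order. For the hydrogen, N9-H9 has made 48% of its change in bond order and C2-H9 has made 44% of its change in bond order. Over all five, on average the several forming and breaking bonds stand at 54% of their change in bond order. As for the look of the saddle point, the blind forecast that the transition state would be late does not hold: this is a central transition state.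

That leaves the energies, and their convention has to be fixed: the level is M06-2X/def2-TZVP//B3LYP-D3(BJ)/def2-SVP in the gas phase and the energies are given in electronic energy, unless something else is named; a barrier is counted from the complex of the two partners. Between the two ends the computation yields a reaction energy in electronic energy between the minima at the two ends of the path at M06-2X/def2-TZVP//B3LYP-D3(BJ)/def2-SVP in the gas phase that comes to 34.5 kcal/mol. A second functional on the same structures gives a barrier of 82.6 kcal/mol in electronic energy above the complex of the two partners at ωB97M-V/def2-TZVP//B3LYP-D3(BJ)/def2-SVP in the gas phase. The climb to be judged is a barrier of 83.7 kcal/mol in electronic energy above the complex of the two partners at M06-2X/def2-TZVP//B3LYP-D3(BJ)/def2-SVP in the gas phase. Concerning that height, the blind forecast of 72.0 kcal/mol for the barrier in electronic energy above the complex of the two partners at M06-2X/def2-TZVP//B3LYP-D3(BJ)/def2-SVP in the gas phase came out 11.7 kcal/mol too low.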